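How high is the barrier when the radical carbon of an aryl ring meets the double bond of the allyl group on that same ring? The step as drawn is `[CH2:3]=[CH:1]COc1cc(cc(Cc2cc(=O)cc(o2)C)[c:4]1)O>>O1C[C@@H:1]([c:4]2c(cc(O)cc21)Cc1oc(C)cc(c1)=O)[CH2:3]`. The change drawn is a closure of a five-membered ring by an aryl radical onto an allyl group.

In the reactant, C4 is the ring carbon that carries the unpaired electron and no hydrogen. One neighbour of C4 bears the oxygen of the allyl side chain. The other neighbour bears the methylene bridge to the second ring, a six-membered ring with a carbonyl group, a ring oxygen and a methyl group. The allyl chain runs from its oxygen through a methylene group to C1, the inner alkene carbon, and C3 is the terminal alkene carbon. Which bonds change? C1-C4 forms between the radical carbon and the inner alkene carbon, and C3-C1 falls to a single bond. In the product, C1 is a ring atom that carries C3 as a methylene radical, with the unpaired electron drawn on C3.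

How far apart are C1 and C4 at the transition state, and how long is C3-C1 there? The computed structure has C1-C4 of length 2.31 Å at the transition state and C3-C1 measuring 1.35 Å in the transition structure. The drawn double bond comes in with C3-C1 at 1.32 Å at the start of the path. The ring-closed radical shows C1-C4 measuring 1.52 Å at the path's end and C3-C1 measuring 1.48 Å at the product end.

How high, then, is the climb, and where does the step finish? Now to the energies: the scale is gas-phase free energy (1 atm, 298 K, low modes treated after Grimme), from the path's first minimum. Structures and energies stem from OrbMol v2 (a neural network potential). The calculation gives the closure a barrier of 3.1 kcal/mol. The step comes with a reaction energy of -33.2 kcal/mol, between the path's two minima. The path was traced from one starting conformer. The potential imitates ωB97M-V/def2-TZVPD.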